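`[CH3:9][OH:5].C1COC([CH:8]=[O:7])O1`

A hydroxyl group sits on C9, and a five-membered ring with two oxygens sits next to the carbonyl carbon C8, in the reaction as drawn: `[CH3:9][OH:5].C1COC([CH:8]=[O:7])O1>>[CH2:9]=[O:5].C1COC([CH2:8][OH:7])O1`. The step drawn here, read from left to right, is an uncatalysed transfer of two hydrogens from an alcohol to a carbonyl group. The alcohol is methanol: C9 carries O5 and three hydrogens, one of them H9, and O5 carries H5. The carbonyl compound is an aldehyde: C8 is double-bonded to O7, carries one hydrogen and is joined to the ring carbon that stands between the two ring oxygens and carries one hydrogen. H9 passes from C9 to C8: H9-C9 breaks and H9-C8 forms. H5 passes from O5 to O7: O5-H5 breaks and H5-O7 forms. C9-O5 rises to a double bond in the product formaldehyde, and C8-O7 drops to a single bond in the product alcohol, where C8 carries two hydrogens. All barriers rest on electronic energies from B3LYP-D3(BJ)/def2-SVP; each barrier stands above the separated molecules; the structures are the gas-phase ones throughout, and a solvent model is laid on them in single-point calculations. This step's barrier stands at 19.2 kcal/mol in the gas phase and at 20.3 kcal/mol in a conductor-like polarizable continuum model of toluene; that makes a shift of +1.1 kcal/mol. Among the steps counted for the class, 249 in all, the same change of medium shifts the barrier by +1.4 kcal/mol in the median, and by +1.0 kcal/mol to +1.7 kcal/mol in eight of ten; this step, itself counted, lies within that span. As for a further step of this class, the barrier in the conductor-like model of toluene is estimated as the one in the gas phase plus 1.4 kcal/mol; the margin on that is 0.4 kcal/mol, the span's greatest distance from the median; the margin is on the shift alone, not on how true the continuum model is. For the step at hand, 19.2 kcal/mol plus 1.4 kcal/mol gives 20.6 kcal/mol, while the conductor-like model of toluene gives 20.3 kcal/mol; the two lie 0.3 kcal/mol apart, inside the margin; with nothing added the gap would be 1.1 kcal/mol. B3LYP-D3(BJ)/def2-SVP puts this step's gas-phase barrier too low: on the same geometries ωB97M-V/def2-TZVP gives 28.2 kcal/mol.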